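`c1ccc([C:8]#[N+:4][S-:3])cc1.COC(=O)[CH:7]=[CH2:5]>>COC(=O)[C@H:7]1[S:3][N:4]=[C:8](c2ccccc2)[CH2:5]1`

`c1ccc([C:8]#[N+:4][S-:3])cc1.CO[CH:7]=[CH2:5]>>CO[C@@H:7]1[S:3][N:4]=[C:8](c2ccccc2)[CH2:5]1`

The two reactions shown share their class: either one, taken from left to right as drawn, is a 1,3-dipolar cycloaddition of a nitrile sulfide to an alkene.

Both reactions have the same nitrile sulfide on the left-hand side: a chain of C8, N4 and S3, with a phenyl ring on C8, a triple bond between C8 and N4, a formal positive charge on N4 and a formal negative charge on S3. Beside it stands an alkene in which a terminal methylene carbon, C5, is double-bonded to C7. In the methoxycarbonyl member, C7 of this alkene carries a methoxycarbonyl group, joined through its carbonyl carbon. In the methoxy member, C7 carries a methoxy group, joined through its oxygen. That group is the one thing changed from one member to the other.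

The right-hand side of each reaction is a single molecule with a five-membered ring. The ring runs from S3 through N4, C8 and C5 to C7, and C7 is bonded back to S3. Two bonds form in both members: C8-C5 and S3-C7. No bond is gone outright. C5-C7 drops to a single bond, and C8-N4, triple on the left-hand side, is drawn double on the right-hand side. The right-hand side carries no formal charges.

On both sides the changed group sits on C7, directly on an atom whose bonds change. On the left-hand side, C7 is an alkene carbon; on the right-hand side, it is the ring carbon bonded to S3 and C5.

Which member has the lower, that is the more negative, reaction energy is said only for differences above 1.0 kcal/mol; the same structures, optimised at B3LYP-D3(BJ)/def2-SVP, are used for both kinds of energy, and the harmonic frequencies come from that level; either member's reaction energy is a difference between the separate, relaxed molecules of the two sides: right-hand side less left-hand side; what is compared throughout is the reaction energy at B3LYP-D3(BJ)/def2-SVP in the gas phase; the conditions behind a free energy are an ideal gas at 1 atm for each molecule, and 298.15 K; where two molecules become one, the free motion of two is traded for vibration in one, and the entropy so lost puts the reaction energy in free energy above the electronic one.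

For the reaction energy in electronic energy the calculation returns -43.7 kcal/mol for the methoxycarbonyl member and -42.3 kcal/mol for the methoxy member; the methoxycarbonyl member's reaction energy is the lower of the two, by 1.4 kcal/mol.

The methoxycarbonyl member's reaction energy in free energy amounts to -27.6 kcal/mol, the methoxy member's to -26.0 kcal/mol; the difference comes to 1.6 kcal/mol, and the lower value belongs to the methoxycarbonyl member.

Run the methoxy member's reaction forwards and the methoxycarbonyl member's backwards, on paper: the energy of that exchange is the methoxy member's reaction energy less the methoxycarbonyl member's.

As the kind of energy changes, the methoxycarbonyl member's reaction energy shifts by +16.1 kcal/mol, the methoxy member's by +16.3 kcal/mol; the difference was +1.4 kcal/mol and becomes +1.6 kcal/mol: a change of 0.2 kcal/mol.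

Within the class (1,131 counted pairs from 621 reactions), one reaction energy shifts by 17.4 kcal/mol and a pair's difference by 0.7 kcal/mol (median sizes); in eight pairs out of ten the difference changes by 1.4 kcal/mol at most; 879 pairs can be ranked in electronic energy, and in free energy the ranking is unchanged in 802, reversed in none and lost, as too close, in 77; that count includes this pair.

On a further pair from this class, the difference in electronic energy is kept as the estimate in free energy, with 1.4 kcal/mol either way covering eight cases out of ten; the ranking is kept in 802 of 879 ranked pairs; for a single reaction energy the median shift is 17.4 kcal/mol, two times the difference's 0.7 kcal/mol or more; what is measured is the change of the kind of energy, not the error of the harmonic treatment.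

Held against that rule, this pair's difference changes by 0.2 kcal/mol, within the rule's 1.4 kcal/mol; and the methoxycarbonyl member keeps the lower reaction energy from electronic energy to free energy.

How often such an estimate holds was counted on some computed cases of the class; for further cases it may hold less often.

B3LYP-D3(BJ)/def2-SVP puts the electronic reaction energies too high: on the same geometries ωB97M-V/def2-TZVP gives -51.4 kcal/mol for the methoxycarbonyl member and -50.2 kcal/mol for the methoxy member.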